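Let us put the step on the board and read it slowly: `N1(CCN(CC1)C)C(c1nnn(c1)-c1ccc(c([c:2]1)N(C[CH:5]=[CH2:4])C(=O)c1c(c(c(c(N)c1)F)C)Cl)N1CCN(CC1)C)=O>>N1(C)CCN(C(=O)c2nnn(c2)-c2ccc(c3N(C[C@@H:5]([c:2]23)[CH2:4])C(c2cc(N)c(c(C)c2Cl)F)=O)N2CCN(CC2)C)CC1`. C2 is a ring carbon that carries no hydrogen and has an unpaired electron. One ring neighbour of C2 bears a triazole ring, joined through nitrogen, and that triazole carries an amide of methylpiperazine. The other ring neighbour of C2 bears the amide nitrogen, and the next ring carbon along carries a methylpiperazine ring. The amide nitrogen has two further groups on it. One is a benzoyl group with chlorine, methyl, fluorine and amino substituents. The other is the allyl group, whose methylene is bonded to C5, and C5 is doubly bonded to the terminal carbon C4. The change drawn is a closure of a five-membered ring by an aryl radical at an allyl group.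

In the product drawing, C5-C2 is a new bond. C4-C5 turns into a single bond, and C4 is a methylene outside the new ring, carrying the unpaired electron. Now we have questions for the board. How close are C5 and C2 at the saddle? Has the double bond stretched there? What does the step cost, and where does it end?

We begin with the double bond, which shows C4-C5 of length 1.33 Å in the path's first minimum. The saddle point comes next, with C5-C2 measuring 2.37 Å in the transition state, alongside a C4-C5 distance of 1.34 Å in the transition structure. The closed ring has C5-C2 of length 1.52 Å at the path's product end, beside a C4-C5 distance of 1.49 Å at the end of the path.

Now for the energies: gas-phase electronic energy is meant, counted from the minimum at the start of the path. Behind geometries and energies stands OrbMol v2, which is a neural network potential. How high is the climb? We find a 3.0 kcal/mol barrier. And the balance of the step as a whole? For that we write down a reaction energy of -36.1 kcal/mol from one end of the path to the other. One starting conformer lies behind the barrier. The potential was trained to match ωB97M-V/def2-TZVPD.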